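Start with the groups, straight off the drawing of the step: `C[C:8](=[O:1])[N-:2][N+:3]#[C:9]c1ccccn1>>C[c:8]1[o:1][c:9](-c2ccccn2)[n:3][n:2]1`. The step drawn here, read from left to right, is a ring closure of an N-acyl nitrile imine to a 1,3,4-oxadiazole.

On the left, C8 is a carbonyl carbon: it carries a methyl group and a double bond to O1, and its third neighbour is N2. N2 has the formal negative charge and two neighbours, C8 and N3. N3 has the formal positive charge and is joined to C9 by a triple bond. C9 carries the pyridyl group, attached through the ring carbon next to the pyridine nitrogen. So the reactant holds an open chain running O1, C8, N2, N3, C9. O1 and C9 are the two ends of that chain, and they share no bond as drawn. The pyridine ring is the one ring in the reactant, and none of its atoms carries a label. Neither the methyl group nor the pyridyl group changes its bond to the chain as drawn.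

One bond forms: C9-O1, and it closes the chain into a ring. Three other bonds change order, with none of them made or broken. In a Kekulé drawing of the product, C8-O1 drops to a single bond, N2-C8 rises to a double bond, and C9-N3 drops from a triple to a double bond. The product holds a new five-membered ring. In it O1 is bonded to C8 and C9, C8 bears the methyl group, C9 bears the pyridyl group, and N2 and N3 carry no formal charge.

Barriers from the reactant at its lowest located minimum, in electronic energy, in the gas phase, on geometries optimised at B3LYP-D3(BJ)/def2-SVP. -3.4 kcal/mol: by so much this step's barrier moves from M06-2X/def2-TZVP, 8.1 kcal/mol, to ωB97M-V/def2-TZVP, 4.7 kcal/mol. Of its class 49 steps are computed alike: for them that move has a median of -3.3 kcal/mol, and eight of ten lie between -3.6 kcal/mol and -3.2 kcal/mol: this step lies inside that span. What to allow for on a next step of this class computed alike: 0.3 kcal/mol around the barrier at M06-2X/def2-TZVP with the class's median added, as in eight of ten or more of these steps. This step's own sum, 4.8 kcal/mol, misses its barrier at ωB97M-V/def2-TZVP by 0.1 kcal/mol: within the allowance; without the median added the miss is 3.4 kcal/mol; this step is itself among the 49 steps counted.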